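How high is the barrier in this step? Turn to the drawing, which holds an iron complex and a ring ketone:

`C[C@H]1[C@H](C(C)(C)C)N[C@@H](C(C)(C)C)C[C:7]1=[O:3].[FeH2:9]<-1<-2(<-[P:5](C)(CC[NH:4]2CC[P:8]1(C)C)C)<-[C-]#[O+]>>C[C@H]1[C@H](C(C)(C)C)N[C@@H](C(C)(C)C)C[C@@H:7]1[O-:3].[FeH+:9]<-1<-2(<-[C-]#[O+])<-[P:8](C)(CC[NH:4]2CC[P:5]1(C)C)C`

By the drawing, C7-H9a forms while Fe9-H9a breaks. What happens here is a hydride transfer from iron to a carbonyl carbon, which gives an ion pair. What sits on the metal? The ligands on Fe9 at the start include carbon monoxide and an amine pincer with two dimethylphosphino arms. Look closer and you find that Fe9 carries H9b and H9a as well, while N4 carries H4 and ethylene bridges lead from it to P5 and P8. In the ketone, C7 bears O3, and its ring holds a secondary amine, a methyl group on a carbon bonded to C7, and tert-butyl groups on both carbons bonded to the ring nitrogen. Keep your eye on H4 and O3 as you read on. The neural network potential OrbMol v2 yielded the energies and structures. At the start the two molecules form a single complex.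

The forecaster had the structures, the type of step, the method and a remark on the start, and no number. The forecaster read H9a as strongly hydridic and loosely held, with the hydrides on iron weakening each other's bonds, even with carbon monoxide drawing on the metal as a pi acceptor. It judged that the compact, electron-rich dimethylphosphino arms added their push and left the approach to the metal open. It reasoned that H4 beside the hydride promised a hydrogen bond to O3 as charge built there, which eased a cost of charge separation otherwise severe in the gas phase. Against this stood an ordinary, unactivated ring carbonyl, with the neighbouring methyl and tert-butyl groups hindering C7 somewhat, and the forecaster settled on a modest barrier. It then set the carbon-hydrogen bond gained and the weak iron-hydride bond lost against the charge separation, with the attraction inside the ion pair helping, and judged the balance slightly uphill. With a very reactive hydride and a step almost thermoneutral, the forecaster placed the saddle somewhat early, with H9a still far from C7 and Fe9-H9a only modestly stretched.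

Now you can turn to the calculation. All three points were computed with paired spins, as a singlet. OrbMol v2 aims to copy ωB97M-V/def2-TZVPD, and a small network trained at this level on like steps corrected its electronic energies. The electronic energies include no zero-point energy, and a hydrogen moves in this step. Barriers count from the first minimum, in gas-phase electronic energy. This step has an activation barrier of 7.2 kcal/mol. The barrier is counted from one arrangement and conformer of the partners, and a lower one may exist. The second minimum sits 1.2 kcal/mol above the first, and this step carries a barrier of 6.0 kcal/mol for the way back.

What does the top look like? At the top C7-H9a reads 1.68 Å, and at the top Fe9-H9a measures 1.65 Å. O3···H4 measures 1.86 Å at the top, and at the top N4-H4 comes to 1.03 Å. O3-C7 comes to 1.25 Å at the top, and Fe9-H9b comes to 1.54 Å at the top. At the top Fe9-N4 is 2.07 Å. Fe9-P5 is 2.19 Å at the top, and Fe9-P8 measures 2.17 Å at the top.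

And the finish? At the end H9a still bridges to Fe9, although the drawing gives no bond. H4 stays on N4, and at the end it holds O3 in an ion pair, and its own move was not followed. No bond lengths are given for the start and the end, as too few were checked.

How did the forecast fare? On the barrier the forecaster gave 9.0 kcal/mol, which is 1.8 kcal/mol too high. The forecast of 2.0 kcal/mol for the end minus the start came out 0.8 kcal/mol too high. For C7-H9a in the transition structure the guess, 1.68 Å, equals what was computed, and for Fe9-H9a at the saddle the guess, 1.65 Å, equals what was computed. Just this step of the cycle was computed.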